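Start with the drawing of `O=[C:8](O)[CH2:7][C:4](CO)=[O:5]`. C7 is a methylene group that sits between two carbonyl carbons. On one side is C8, the carbon of a carboxylic acid group, carrying its own carbonyl oxygen and a hydroxyl group. On the other side is C4, a ketone carbon, double-bonded to O5 and carrying a hydroxymethyl group. The product is `O=[C:8](O)[O:5][C:4](CO)=[CH2:7]`. Here C8 has left carbon and sits on oxygen, still with its carbonyl oxygen and its hydroxyl group.

Reading the two drawings against each other gives the bond changes. C8-O5 forms. C7-C8 breaks. C7-C4 rises to a double bond, which leaves C7 as a terminal methylene end. C4-O5 drops to a single bond. So the acid carbon migrates from C7 to the ketone oxygen. At the saddle point the reacting atoms C8, C7, C4 and O5 form a ring of four atoms.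

How high is the climb for such a shift, and where does the product lie against the starting acid? How much does the answer depend on the level that is asked? A word on bookkeeping comes before any energy: barriers are counted from the minimum at the reactant end of the path; unless something else is named they are given in electronic energy, in the gas phase, at B3LYP-D3(BJ)/def2-SVP.

For the step at the level of the geometries, the calculation finds a barrier of 64.7 kcal/mol in electronic energy above the minimum at the reactant end of the path at B3LYP-D3(BJ)/def2-SVP in the gas phase. The product end comes out with an 8.8 kcal/mol reaction energy in electronic energy between the minima at the two ends of the path at B3LYP-D3(BJ)/def2-SVP in the gas phase.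

What does the dispersion term contribute? Leaving it out gives a barrier of 64.6 kcal/mol in electronic energy above the minimum at the reactant end of the path at B3LYP/def2-SVP//B3LYP-D3(BJ)/def2-SVP in the gas phase. As for the difference, at B3LYP-D3(BJ)/def2-SVP, in electronic energy, the D3(BJ) dispersion term moves the barrier, counted from the minimum at the reactant end of the path, by 0.1 kcal/mol, which counts as about the same. The product end then comes with an 8.5 kcal/mol reaction energy in electronic energy between the minima at the two ends of the path at B3LYP/def2-SVP//B3LYP-D3(BJ)/def2-SVP in the gas phase.

Next come the two single-point levels with the other basis set. One of them returns a barrier of 65.6 kcal/mol in electronic energy above the minimum at the reactant end of the path at M06-2X/def2-TZVP//B3LYP-D3(BJ)/def2-SVP in the gas phase, alongside a 7.2 kcal/mol reaction energy in electronic energy between the minima at the two ends of the path at M06-2X/def2-TZVP//B3LYP-D3(BJ)/def2-SVP in the gas phase. Against the starting value, going from B3LYP-D3(BJ)/def2-SVP to M06-2X/def2-TZVP//B3LYP-D3(BJ)/def2-SVP, in electronic energy in the gas phase, moves the barrier, counted from the minimum at the reactant end of the path, by 0.9 kcal/mol, which counts as about the same.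

The remaining level yields a barrier of 64.8 kcal/mol in electronic energy above the minimum at the reactant end of the path at ωB97M-V/def2-TZVP//B3LYP-D3(BJ)/def2-SVP in the gas phase. Its product end shows a 10.2 kcal/mol reaction energy in electronic energy between the minima at the two ends of the path at ωB97M-V/def2-TZVP//B3LYP-D3(BJ)/def2-SVP in the gas phase. For the barrier, going from B3LYP-D3(BJ)/def2-SVP to ωB97M-V/def2-TZVP//B3LYP-D3(BJ)/def2-SVP, in electronic energy in the gas phase, moves the barrier, counted from the minimum at the reactant end of the path, by 0.0 kcal/mol, which counts as about the same.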